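`C[S@H+:4][Si-:7](c1ccco1)c1ccco1`

What sits on the two reacting atoms? Sulfur S4 carries a methyl group and the hydrogen H4, and silicon Si7 carries two furan rings, each bound through the ring carbon next to the ring oxygen: `C[S@H+:4][Si-:7](c1ccco1)c1ccco1>>C[S:4][SiH:7](c1ccco1)c1ccco1`. The step drawn here, read from left to right, is a shift of a hydrogen from sulfur to silicon in the Lewis adduct of a silylene with a single thiol molecule, the second half of the insertion into the S-H bond, computed in the gas phase.

Now read the left side with me. What joins the two halves of the adduct? A single bond between S4 and Si7. Where are the formal charges? S4 bears a plus charge and Si7 a minus charge, within one molecule that is neutral overall. Count the partners: S4 has three, namely the methyl carbon, H4 and Si7, and Si7 has three as well, namely S4 and the two ring carbons. Which bonds change? Si7-H4 forms and S4-H4 breaks, and H4 passes from S4 to Si7. What do you find on the right side? No formal charges stand there. S4 has two partners, the methyl carbon and Si7, and Si7 has four: S4, the former H4 and the two ring carbons.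

All barriers rest on electronic energies from B3LYP-D3(BJ)/def2-SVP; every structure stays as optimised in the gas phase; a solvent model changes the energy alone; a barrier is counted from the reactant at its lowest located minimum. From the gas phase to a conductor-like polarizable continuum model of acetonitrile this step's barrier goes from 18.4 kcal/mol to 20.8 kcal/mol: the change of medium shifts the barrier by +2.4 kcal/mol. Across the 141 steps counted in this class, the median shift of the barrier is +3.7 kcal/mol; eight of ten lie between +2.8 kcal/mol and +4.6 kcal/mol; this step is one of the counted; it lies below that span. With a further step of the class in view, add 3.7 kcal/mol to its barrier in the gas phase to estimate the one in the conductor-like model of acetonitrile; that estimate has a margin of 0.9 kcal/mol, the span's greatest distance from the median; such a margin leaves the continuum model's own error aside. Taking this step as the case, 18.4 kcal/mol plus 3.7 kcal/mol is 22.1 kcal/mol, beside 20.8 kcal/mol computed in the conductor-like model of acetonitrile; the gap, 1.3 kcal/mol, lies outside the margin; the barrier in the gas phase, left as it is, lies 2.4 kcal/mol from the value computed in the conductor-like model of acetonitrile.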